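`O=[C:6]=[C:5](Cl)Cl.CC(C)(Br)[C:2]#[CH:3]`

Let's look at what the board gives us. C5 carries two chlorines and sits next to C6, which holds the oxygen. On the other molecule, C3 carries a hydrogen, and C2 carries a carbon that bears a bromine and two methyl groups. Here is the whole reaction as drawn: `O=[C:6]=[C:5](Cl)Cl.CC(C)(Br)[C:2]#[CH:3]>>CC(C)(Br)[C:2]1=[CH:3][C:5](Cl)(Cl)[C:6]1=O`.

As drawn, from left to right, this step is a [2+2] cycloaddition of a ketene with an alkyne to a cyclobutenone.

We can read the bond changes straight off the drawing. Two bonds form, C5-C3 and C6-C2. C5-C6 drops to a single bond, and C2-C3 drops to a double bond. The product as drawn has a four-membered ring.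

Now we come to our questions. How high is the barrier of this step? Which kind of energy do we mean when we say "the barrier", and from which starting point do we count it? We have one saddle point here, so let's write its numbers down one at a time.

Unless something else is named, barriers are counted from the separated molecules and given in electronic energy, in the gas phase, at ωB97M-V/def2-TZVP//B3LYP-D3(BJ)/def2-SVP. We start with the bare electronic energy, and for this saddle point the calculation has a barrier of 18.1 kcal/mol above the separated molecules, in electronic energy at ωB97M-V/def2-TZVP//B3LYP-D3(BJ)/def2-SVP in the gas phase.

Now we go through the other kinds of energy in turn. Zero-point energy is the vibrational energy that a molecule keeps even in its lowest vibrational state. With that term in place, we write a barrier of 18.3 kcal/mol above the separated molecules, in electronic energy with zero-point energy at ωB97M-V/def2-TZVP//B3LYP-D3(BJ)/def2-SVP in the gas phase. Enthalpy is the next entry on the board, at a barrier of 18.0 kcal/mol above the separated molecules, in enthalpy at ωB97M-V/def2-TZVP//B3LYP-D3(BJ)/def2-SVP in the gas phase.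

What do we write for free energy? The computed value is a barrier of 31.0 kcal/mol above the separated molecules, in free energy (harmonic, 1 atm) at ωB97M-V/def2-TZVP//B3LYP-D3(BJ)/def2-SVP in the gas phase. Turning to the treatment of the low modes, we have a barrier of 32.0 kcal/mol above the separated molecules, in free energy (low modes after Grimme, 1 atm) at ωB97M-V/def2-TZVP//B3LYP-D3(BJ)/def2-SVP in the gas phase. The standard state is the last thing we vary. Here we note a barrier of 29.1 kcal/mol above the separated molecules, in free energy (harmonic, 1 M) at ωB97M-V/def2-TZVP//B3LYP-D3(BJ)/def2-SVP in the gas phase. Its partner entry, with the low modes treated as before, is a barrier of 30.2 kcal/mol above the separated molecules, in free energy (low modes after Grimme, 1 M) at ωB97M-V/def2-TZVP//B3LYP-D3(BJ)/def2-SVP in the gas phase.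

So far, every count has started from the separated molecules. The minimum at the reactant end of the path is a starting point of its own. From that minimum we read a barrier of 22.2 kcal/mol above the complex of the two partners, in electronic energy at ωB97M-V/def2-TZVP//B3LYP-D3(BJ)/def2-SVP in the gas phase. Beside it on the board goes a barrier of 24.5 kcal/mol above the complex of the two partners, in free energy (harmonic, 1 atm) at ωB97M-V/def2-TZVP//B3LYP-D3(BJ)/def2-SVP in the gas phase.

And how far apart do the two starting points lie? Counted from the complex of the two partners the barrier in electronic energy at B3LYP-D3(BJ)/def2-SVP in the gas phase is 6.9 kcal/mol higher than counted from the separated molecules. The depth of the complex is no sharp number here: in a double-zeta basis close partners borrow each other's basis functions, and that lowers both the complex and the transition state by a few kcal/mol against the separated molecules.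

Where does the step lead? The path ends with a reaction energy that comes to -52.6 kcal/mol between the minima at the two ends of the path, in electronic energy at B3LYP-D3(BJ)/def2-SVP in the gas phase. We also note a reaction energy that comes to -53.7 kcal/mol between the minima at the two ends of the path, in electronic energy at ωB97M-V/def2-TZVP//B3LYP-D3(BJ)/def2-SVP in the gas phase.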